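Let us start with what stands on the board. The reactant `CC[c:5]1[n:2][n:8][nH:1][cH:9]1` is a five-membered ring holding three nitrogens in a row, N2, N8 and N1, and two carbons, C5 and C9. C5 carries an ethyl group and is bonded to N2. C9 carries a hydrogen and is bonded to N1, and N1 carries a hydrogen of its own. The product `[H]/[N:1]=[CH:9]/[C-:5](CC)[N+:2]#[N:8]` is an open chain, so the ring has been cut at one place.

Where is the cut? N1 and N8 are neighbours in the ring and are no longer joined in the product: N1-N8 breaks. In the product drawing N1 and C9 share a double bond, N2 bears a formal positive charge and is triply bonded to the terminal N8, and C5 bears a formal negative charge while it keeps its ethyl group. One bond breaks, none forms, and the remaining ring atoms share out their bonding anew.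

We found the saddle point and the two minima beside it at B3LYP-D3(BJ)/def2-SVP, and every other level is a single point on those structures. Before any energy goes on the board, our convention: energies are given in electronic energy at B3LYP-D3(BJ)/def2-SVP in the gas phase, unless something else is named, and a barrier is counted from the minimum at the reactant end of the path.

Now the questions. How high is the barrier for opening this ring, and what does each of the other levels make of the same saddle point? For the climb from the ring, keeping the structures of the saddle point and of the minima on both sides as B3LYP-D3(BJ)/def2-SVP gave them, the barrier in electronic energy above the minimum at the reactant end of the path in the gas phase is 30.0 kcal/mol at B3LYP-D3(BJ)/def2-SVP, 30.2 kcal/mol at B3LYP/def2-SVP, 35.9 kcal/mol at M06-2X/def2-TZVP and 35.3 kcal/mol at ωB97M-V/def2-TZVP.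

What does the product end cost? At the geometry's own level we obtain a 22.5 kcal/mol reaction energy in electronic energy between the minima at the two ends of the path at B3LYP-D3(BJ)/def2-SVP in the gas phase. With the dispersion term left out we have a 22.4 kcal/mol reaction energy in electronic energy between the minima at the two ends of the path at B3LYP/def2-SVP//B3LYP-D3(BJ)/def2-SVP in the gas phase. The third level on our list yields a 24.6 kcal/mol reaction energy in electronic energy between the minima at the two ends of the path at M06-2X/def2-TZVP//B3LYP-D3(BJ)/def2-SVP in the gas phase. The fourth yields a 26.6 kcal/mol reaction energy in electronic energy between the minima at the two ends of the path at ωB97M-V/def2-TZVP//B3LYP-D3(BJ)/def2-SVP in the gas phase.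

Then the shifts of the barrier, in the same order of levels. As for the dispersion term, at B3LYP-D3(BJ)/def2-SVP, in electronic energy, the D3(BJ) dispersion term moves the barrier, counted from the minimum at the reactant end of the path, by 0.2 kcal/mol, which counts as about the same. Next, going from B3LYP-D3(BJ)/def2-SVP to M06-2X/def2-TZVP//B3LYP-D3(BJ)/def2-SVP, in electronic energy in the gas phase, raises the barrier, counted from the minimum at the reactant end of the path, by 6.0 kcal/mol. Finally, going from B3LYP-D3(BJ)/def2-SVP to ωB97M-V/def2-TZVP//B3LYP-D3(BJ)/def2-SVP, in electronic energy in the gas phase, raises the barrier, counted from the minimum at the reactant end of the path, by 5.4 kcal/mol.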